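The question is how high the barrier of the step `Br[C:6](=[CH2:4])[CH:2]=[O:5].CS[CH:9]=[CH2:1]>>CS[C@H:9]1[O:5][CH:2]=[C:6](Br)[CH2:4][CH2:1]1` stands, how long the two forming bonds are at the transition state, and where on the path that transition state lies.

The forecaster could see the structures, the bonds that change, the level, the medium and what was asked, and it could see no number of the calculation. The step drawn here, read from left to right, is a hetero-Diels-Alder reaction of a heterodiene with an alkene. Partner A is `[CH2:4]=[C:6](Br)[CH:2]=[O:5]`, which bears C2, C4, O5 and C6, and partner B is `[CH2:1]=[CH:9]SC`, which bears C1 and C9. Partner A carries a bromine on C6, and C6 also bears the methylene carbon C4 and the carbonyl carbon C2, whose oxygen is O5. In partner B the sulfur with its methyl group stands on C9, and C1 is the methylene end. Two bonds form, C4-C1 and O5-C9, and they close a six-membered ring of O5, C2, C6, C4, C1 and C9 in the product. In the drawing C6-C2 rises to a double bond, while C4-C6, C2-O5 and C1-C9 each drop to a single bond.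

The forecaster reasoned that the methylthio group should push electron density onto C1 and make it the nucleophilic end. It reasoned that C1 should attack C4 while C9 should become carbocation-like and be captured by O5. The forecaster expected a markedly asynchronous transition state. It expected C4-C1 to be well advanced at that point. It expected O5-C9 to lag considerably, since the sulfur should stabilise the developing positive charge on C9 and the oxygen should not need to come close. The forecaster thought the bromine on C6 should lower the acceptor orbital of partner A and speed the reaction. The forecaster reasoned that the entropic cost of joining two separated molecules should add to the electronic activation to give the free-energy barrier. It judged that one bond far from formed and the other only partly formed should place the transition state early on the path from reactants to product.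

The calculation locates a saddle point with a single imaginary frequency of 322i cm-1. Its shape is endo with respect to the methylthio group, and the reacting atoms form a ring of six. The optimised structure has a C4-C1 distance of 1.85 Å at the transition state. The forecast of 2.02 Å for C4-C1 came out 0.17 Å too long. The same carbon-carbon bond ends the path with a C4-C1 distance of 1.54 Å at the product end of the path. For the oxygen-carbon bond the saddle point has an O5-C9 distance of 3.02 Å at the transition state. The forecast of 2.62 Å for O5-C9 came out 0.40 Å too short. This bond ends the path with an O5-C9 distance of 1.43 Å at the product end of the path.

Next comes the electronic side of the saddle point. The charges are IAO charges and the bond orders are of Wiberg's kind, in the IAO basis, at B3LYP-D3(BJ)/def2-SVP. The bond order of O5-C9 at the transition state, 0.08, is smaller than that of C4-C1, 0.59. Within partner A the computed structure has a C6-C2 bond order of 1.25 at the transition state, a C4-C6 bond order of 1.33 and a C2-O5 bond order of 1.62. In partner B, C1-C9 stands with a C1-C9 bond order of 1.38. C4-C1 stands at 59% of its change in bond order, and O5-C9 stands at 8% of its change in bond order. The two forming bonds have made 34% of their change in bond order on average. C4-C1 makes up 97% of the stretching of the two forming bonds in the imaginary mode. Partner A has taken up 0.31 e of charge at the transition state, and partner B has given up 0.31 e of charge at the transition state. As for the place of the saddle point along the path, the blind forecast that the transition state would be early holds: the transition state is early.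

That leaves the energies. Unless the sentence names something else, read every energy as free energy (low modes after Grimme, 1 atm) at ωB97X-D/def2-TZVP on geometries from B3LYP-D3(BJ)/def2-SVP in the gas phase and every barrier as measured from the separated molecules. For the step as a whole the calculation gives a reaction energy that comes to -12.6 kcal/mol between the separate, relaxed molecules of the two sides, in free energy (low modes after Grimme, 1 atm) at ωB97X-D/def2-TZVP//B3LYP-D3(BJ)/def2-SVP in the gas phase. The barrier, counted from the separated molecules, moves by 0.4 kcal/mol on the way from the gas phase into the SMD (solvation model based on density) continuum model of acetonitrile, at B3LYP-D3(BJ)/def2-SVP, in electronic energy: the two values count as about the same. In the calculation, the barrier in free energy (low modes after Grimme, 1 atm) above the separated molecules in the gas phase, always with the saddle point and the minima on both sides as optimised at B3LYP-D3(BJ)/def2-SVP, comes to 19.8 kcal/mol at B3LYP-D3(BJ)/def2-SVP, 24.7 kcal/mol at M06-2X/6-31G(d), 17.2 kcal/mol at PBE0-D3(BJ)/def2-SVP, 20.6 kcal/mol at PBE0-D3(BJ)/def2-TZVP and 28.5 kcal/mol at ωB97X-D/def2-TZVP. The blind forecast of 23.5 kcal/mol for the barrier in free energy (low modes after Grimme, 1 atm) above the separated molecules at ωB97X-D/def2-TZVP//B3LYP-D3(BJ)/def2-SVP in the gas phase came out 5.0 kcal/mol too low.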